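In `C[O:1][C:6][CH2:2]C1OCCO1>>C[O:1]/[CH:6]=[CH:2]/C1OCCO1`, a methoxy group sits on the reacting carbon C6 through O1, and C2, the neighbour of C6, carries a dioxolane ring through the ring carbon that lies between the two ring oxygens. The step drawn here, read from left to right, is a 1,2-shift of hydrogen in a singlet carbene.

In the reactant, C6 is bonded to two atoms, O1 and C2, and bears no hydrogen. O1 carries the methyl group as its second neighbour. C2 is a methylene carbon: besides C6 and the ring, it holds H2 and one unnamed hydrogen. The ring has five members, three carbons and two oxygens, and its carbon attached to the chain also bears one hydrogen. Each ring oxygen lies two bonds from C2, and neither is attached to a reacting atom. No formal charge is drawn on any atom of either molecule.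

Of the two hydrogens on C2, H2 is the one that changes its carbon: the H2-C2 bond breaks and the H2-C6 bond forms. C2-C6, a single bond in the reactant, rises to a double bond. The product is an enol ether, and what is new in it is that double bond and the hydrogen on C6: C6 now bears O1, the former H2 and C2, while C2 bears the unnamed hydrogen and the ring. As drawn, the methoxy group and the ring stand trans across the new double bond.

Both barriers are electronic energies in the gas phase, counted from the reactant at its lowest located minimum, on geometries from B3LYP-D3(BJ)/def2-SVP. At B3LYP-D3(BJ)/def2-SVP this step's barrier is 22.8 kcal/mol, at ωB97M-V/def2-TZVP 22.5 kcal/mol: a move by -0.3 kcal/mol. Its class, 117 steps computed alike, has a median of +0.8 kcal/mol for that change, with eight of ten from -0.7 kcal/mol to +2.2 kcal/mol: this step lies inside that span. What to allow for on a next step of this class computed alike: 1.5 kcal/mol around the barrier at B3LYP-D3(BJ)/def2-SVP with the class's median added, as in eight of ten or more of these steps. On this step itself 22.8 kcal/mol with the median added gives 23.6 kcal/mol, 1.1 kcal/mol from the 22.5 kcal/mol at ωB97M-V/def2-TZVP: within that allowance; with nothing added the two barriers lie 0.3 kcal/mol apart; this step is one of the 117 steps counted.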